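Which groups sit at the reacting atoms of this step, which bonds change, and what comes out?

Start at the sulfur of `COc1ccc([S:3][OH:7])cc1`: S3 bears a benzene ring on one side and O7 on the other, O7 bears H7, and the ring carries a methoxy group para to S3. Its partner is ethyne, `[CH:4]#[CH:5]`, where a triple bond joins C4 and C5 and each of these carbons bears one hydrogen. The product side holds one molecule, `COc1ccc([S@:3]([CH:5]=[CH2:4])=[O:7])cc1`.

The step drawn here, read from left to right, is a syn addition of a sulfenic acid to an alkyne over five centres, giving the vinyl sulfoxide.

Two bonds are new on the product side, C4-H7 and C5-S3, and one is gone, O7-H7. H7 passes from O7 to C4, which now bears two hydrogens as a methylene end. C5 bears S3 and one hydrogen, and the two carbons make up a vinyl group on sulfur. C4-C5 drops to a double bond. The sulfur-oxygen link is drawn single in the acid and double in the product, where O7 has sulfur as its one partner. S3 carries three groups in the product, the ring, O7 and C5, and the drawing fixes its configuration.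

The two levels differ in how the energy is computed, not in the structures: the geometries are those of B3LYP-D3(BJ)/def2-SVP; the comparison is of electronic energies in the gas phase; by reaction energy is meant the difference between the separate, relaxed molecules of the two sides.

This step's reaction energy is -27.4 kcal/mol at B3LYP-D3(BJ)/def2-SVP and -31.8 kcal/mol at ωB97M-V/def2-TZVP: the reaction energy shifts by -4.4 kcal/mol.

For this class (289 counted steps), the median shift is -4.4 kcal/mol and eight of ten fall between -5.1 kcal/mol and -2.8 kcal/mol; among those counted, this step lies inside that span.

With a further step of this class in hand, its reaction energy at B3LYP-D3(BJ)/def2-SVP less 4.4 kcal/mol stands for the one at ωB97M-V/def2-TZVP, with a margin of 1.6 kcal/mol, that span's farthest reach from its median; that margin is on the change of level alone.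

Worked on this step, -27.4 kcal/mol less 4.4 kcal/mol makes -31.8 kcal/mol: the value at ωB97M-V/def2-TZVP, to the tenth.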